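The forecaster thought that a ketene should be nucleophilic at its terminal carbon and strongly electrophilic at its central carbon. As drawn, from left to right, this step is a [2+2] cycloaddition of two ketenes to a 4-alkylidene beta-lactone (the diketene type). Partner A is `[O:5]=[C:4]=CCl`, which bears C4 and O5, and partner B is `C[C:6](Cl)=[C:1]=O`, which bears C1 and C6. The drawn structures settle the connectivity and leave the energetics open. In partner B, C6 carries a methyl group and a chlorine atom, and C1 is the carbonyl carbon. In partner A, C4 is the carbonyl carbon, O5 is its oxygen, and the neighbouring carbon carries a chlorine atom and a hydrogen. The product as drawn contains a four-membered ring. C6-C4 and C1-O5 are its new bonds. C6-C1 drops to a single bond, and C4-O5 drops to a single bond as well. O5 links C4 to C1 in the ring. The carbon that bears chlorine in partner A stays outside the ring, joined to C4 by a double bond.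

The forecaster reasoned that C6 should therefore attack C4, with O5 closing onto C1 at a later stage of the same event. The forecaster assumed that the methyl group would enrich C6 in electrons. The forecaster judged that the chlorine on partner A would make C4 still more electrophilic. The forecaster argued that ketene dimerizations of this kind should run at moderate temperature. It expected the barrier of this step to sit a little below that of the parent case, because of the polarizing substituents. The forecaster pictured C6-C4 as well advanced at the transition state. The forecaster expected C1-O5 to remain long there, since that bond would close mostly beyond the saddle point. The forecaster concluded that a transition state with one bond largely made and the other only beginning would be central on the path.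

The calculation takes these questions in turn, beginning with the height of the barrier. As a convention for what comes next, barriers are counted from the separated molecules; unless something else is named they are given in electronic energy, in the gas phase, at ωB97M-V/def2-TZVP//B3LYP-D3(BJ)/def2-SVP. Keeping the structures of the saddle point and of the minima on both sides as B3LYP-D3(BJ)/def2-SVP gave them, the barrier in electronic energy above the separated molecules in the gas phase is 13.9 kcal/mol at B3LYP-D3(BJ)/def2-SVP, 20.7 kcal/mol at B3LYP/6-31G(d), 16.2 kcal/mol at M06-2X/6-311+G(d,p), 15.5 kcal/mol at M06-2X/6-31G(d) and 16.6 kcal/mol at ωB97M-V/def2-TZVP. The blind forecast of 26.0 kcal/mol for the barrier in electronic energy above the separated molecules at ωB97M-V/def2-TZVP//B3LYP-D3(BJ)/def2-SVP in the gas phase came out 9.4 kcal/mol too high. Reshaping the partners carries a price, and the electronic distortion energy of partner A at B3LYP-D3(BJ)/def2-SVP in the gas phase, 19.5 kcal/mol, is larger than that of partner B, 12.2 kcal/mol. Set against that price stands an electronic interaction energy of -17.9 kcal/mol between the two distorted partners at the transition state at B3LYP-D3(BJ)/def2-SVP in the gas phase. The whole step comes to a reaction energy of -39.8 kcal/mol in electronic energy between the separate, relaxed molecules of the two sides at ωB97M-V/def2-TZVP//B3LYP-D3(BJ)/def2-SVP in the gas phase.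

The geometry of the saddle point comes next, and two contacts are at stake there. The optimised structure has a C6-C4 distance of 1.92 Å at the transition state. The forecast of 2.05 Å for C6-C4 came out 0.13 Å too long, which counts as a hit. The second contact comes out with a C1-O5 distance of 2.37 Å. The forecast of 2.30 Å for C1-O5 came out 0.07 Å too short, which counts as a hit. Set beside these, the path closes with a C6-C4 distance of 1.51 Å at the product end of the path and a C1-O5 distance of 1.40 Å.

The electronic side of the step is the next matter. For this part of the discussion, by bond order is meant the Wiberg bond order in the IAO basis, by charge the IAO charge, at B3LYP-D3(BJ)/def2-SVP. Among the frontier orbitals, the gap from the HOMO of partner A to the LUMO of partner B at B3LYP-D3(BJ)/def2-SVP, 4.6 eV, is larger than the gap from the HOMO of partner B to the LUMO of partner A at B3LYP-D3(BJ)/def2-SVP, 4.1 eV. Charge moves between the molecules as well: partner B has given up 0.37 e of charge at the transition state, and partner A has taken up 0.37 e of charge at the transition state.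

The remaining question concerns the bonds themselves and the place of the saddle point along the path. The two new bonds stand at a C6-C4 bond order of 0.45 at the transition state and a C1-O5 bond order of 0.10. The bonds drawn double in the partners carry a C6-C1 bond order of 1.28 and a C4-O5 bond order of 1.60. C6-C4 has made 46% of its change in bond order, and C1-O5 has made 10% of its change in bond order. The two forming bonds have made 28% of their change in bond order on average, with a synchronicity of 0.37 at the transition state. The path has a single stage. The blind forecast that the transition state would be central does not hold: the transition state is early.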